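The bonds to be made and broken in `c1ccc([C:9]#[N+:6][N-:3][C:4](c2ccco2)=[CH2:2])cc1>>c1ccc([C:9]2=[N:6][N:3]=[C:4](c3ccco3)[CH2:2]2)cc1` lie among five labelled atoms: C9, N6, N3, C4 and C2. The step drawn here, read from left to right, is a 1,5-electrocyclisation of an N-vinyl nitrile imine.

The reactant is a single open-chain molecule, and these five atoms make up its chain in the sequence just named. At one end stands C9, which bears a phenyl group and is drawn with a triple bond to N6. N6 carries a formal positive charge, and its neighbour N3 carries a formal negative charge. N3 is joined by a single bond to C4. C4 bears a furan ring, attached through the ring carbon next to the ring oxygen, and is drawn with a double bond to C2. C2 is the other end of the chain: a terminal methylene with two hydrogens.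

One bond has to be made: C9-C2 forms, between the two ends of the chain. Nothing is broken outright, since every atom joined to a neighbour in the reactant stays joined to it in the product. The remaining changes are changes of order. N3-C4 rises to a double bond. C4-C2 drops to a single bond. C9-N6, drawn as a triple bond in the reactant, is drawn as a double bond in the product. The two nitrogens stay joined by a single bond as drawn, and neither the phenyl ring nor the furan ring has a bond that changes.

New in the product is a five-membered ring of C9, N6, N3, C4 and C2, with no formal charge on any atom. C9 still bears the phenyl group, C4 the furan ring, and C2, now a ring methylene, keeps both its hydrogens.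

In this class one molecule passes through the saddle point; level, geometries and harmonic frequencies: B3LYP-D3(BJ)/def2-SVP; an ideal gas, 298.15 K, 1 atm; barriers count from the reactant at its lowest located minimum. A Gibbs free energy of activation adds to the electronic barrier the changes in zero-point energy, thermal enthalpy and, times minus the temperature, entropy. 16.3 kcal/mol in electronic energy, 17.2 kcal/mol in free energy: a correction of +0.9 kcal/mol. One molecule keeps its translation and nearly all its rotation: the entropy term alone comes to +2.2 kcal/mol. Over 99 counted reactions of the class: a median of +0.7 kcal/mol, -0.1 kcal/mol to +1.2 kcal/mol for four in five; here it lies inside that range. For a further reaction of the class: its electronic barrier plus 0.7 kcal/mol, margin 0.8 kcal/mol: enough in at least four of five counted reactions. Here: 16.3 kcal/mol plus 0.7 kcal/mol makes 17.0 kcal/mol, against 17.2 kcal/mol computed: 0.2 kcal/mol apart, inside the margin.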